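`[N-:2]=[N+:7]=[O:4].c1coc([C:8]#[CH:6])n1`

On the alkyne, the internal carbon C8 carries the oxazole ring, joined through the ring carbon that sits between the ring oxygen and the ring nitrogen, and the terminal carbon C6 carries one hydrogen. The other partner, nitrous oxide, is a chain of three atoms: N2 at one end with the negative charge, N7 in the middle with the positive charge, and O4 at the other end. As drawn, the reaction is `[N-:2]=[N+:7]=[O:4].c1coc([C:8]#[CH:6])n1>>c1coc(-[c:8]2[o:4][n:7][n:2][cH:6]2)n1`. The step drawn here, read from left to right, is a 1,3-dipolar cycloaddition of nitrous oxide to an alkyne. Two bonds form, O4-C8 and N2-C6. The new ring in the product holds five atoms, namely C8, O4, N7, N2 and C6, and the oxazole stays on C8.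

From these structures alone, the forecaster reasoned that nitrous oxide would be a very reluctant partner. It reasoned that both end atoms are electronegative and that the molecule must bend at a cost. The forecaster thought the oxazole ring on C8 should lower the empty orbital of the alkyne and ease the climb. It judged that the inertness of nitrous oxide would still set the height of the barrier. For the energy of the step, the forecaster expected two new sigma bonds to pay for the two pi bonds given up. It reasoned that the gain would be blunted by a product ring with weak stabilisation and adjacent nitrogen-oxygen and nitrogen-nitrogen bonds. It thought that nitrous oxide would also give up its own stabilisation. The forecaster concluded that the step would run downhill by a blunted amount.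

What follows is electronic energy at ωB97M-V/def2-TZVP on geometries from B3LYP-D3(BJ)/def2-SVP in the gas phase, with each barrier counted from the separated molecules, wherever nothing else is named. The saddle point of this cycloaddition stands at a barrier of 29.2 kcal/mol in electronic energy above the separated molecules at ωB97M-V/def2-TZVP//B3LYP-D3(BJ)/def2-SVP in the gas phase. The blind forecast of 27.0 kcal/mol for the barrier in electronic energy above the separated molecules at ωB97M-V/def2-TZVP//B3LYP-D3(BJ)/def2-SVP in the gas phase proved 2.2 kcal/mol too low.

The separated molecules are one place to start the count. The two partners also form a complex, and from there the climb comes out as a barrier of 31.7 kcal/mol in electronic energy above the complex of the two partners at ωB97M-V/def2-TZVP//B3LYP-D3(BJ)/def2-SVP in the gas phase. The gap between the two starting points can also be read with the method that made the geometries. Counted from the complex of the two partners the barrier in electronic energy at B3LYP-D3(BJ)/def2-SVP in the gas phase is 3.5 kcal/mol higher than counted from the separated molecules. One caution: in a basis of this size each partner borrows the other's basis functions once the two are close, which lowers the complex and the transition state by a few kcal/mol against the separated molecules (basis-set superposition).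

The structures now stay fixed while the method changes. Across the methods, the barrier in electronic energy above the separated molecules in the gas phase, always with the saddle point and the minima on both sides as optimised at B3LYP-D3(BJ)/def2-SVP, comes to 23.6 kcal/mol at B3LYP-D3(BJ)/def2-SVP, 27.5 kcal/mol at M06-2X/6-31G(d), 23.8 kcal/mol at PBE0-D3(BJ)/def2-SVP, 29.4 kcal/mol at ωB97X-D/6-311+G(d,p) and 29.2 kcal/mol at ωB97M-V/def2-TZVP. Set against the geometry's own method, from B3LYP-D3(BJ)/def2-SVP to PBE0-D3(BJ)/def2-SVP//B3LYP-D3(BJ)/def2-SVP the barrier, counted from the separated molecules, moves by 0.2 kcal/mol: the two values count as about the same; both barriers are in electronic energy in the gas phase. With the next method, from B3LYP-D3(BJ)/def2-SVP to M06-2X/6-31G(d)//B3LYP-D3(BJ)/def2-SVP the barrier, counted from the separated molecules, rises by 3.9 kcal/mol; both barriers are in electronic energy in the gas phase. In the same comparison, from B3LYP-D3(BJ)/def2-SVP to ωB97X-D/6-311+G(d,p)//B3LYP-D3(BJ)/def2-SVP the barrier, counted from the separated molecules, rises by 5.8 kcal/mol; both barriers are in electronic energy in the gas phase.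

The step closes with a reaction energy that comes to -46.3 kcal/mol in electronic energy between the separate, relaxed molecules of the two sides at ωB97M-V/def2-TZVP//B3LYP-D3(BJ)/def2-SVP in the gas phase. The blind forecast of -28.0 kcal/mol for the reaction energy in electronic energy between the separate, relaxed molecules of the two sides at ωB97M-V/def2-TZVP//B3LYP-D3(BJ)/def2-SVP in the gas phase proved 18.3 kcal/mol too high. The path itself shows a reaction energy that comes to -43.9 kcal/mol in electronic energy between the minima at the two ends of the path at ωB97M-V/def2-TZVP//B3LYP-D3(BJ)/def2-SVP in the gas phase. The geometry's own method yields a reaction energy that comes to -42.2 kcal/mol in electronic energy between the minima at the two ends of the path at B3LYP-D3(BJ)/def2-SVP in the gas phase.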